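On the left of `N#Cc1cccc([C@@:2]23[CH:7]=[CH:4][C@@H:11]([CH:5]=[CH:3]2)[CH2:6][CH2:10]3)c1>>N#Cc1cccc(-[c:2]2[cH:7][cH:4][cH:11][cH:5][cH:3]2)c1.[CH2:6]=[CH2:10]`, C2 carries an aryl group, a benzene ring with a cyano group meta to the point of attachment, and C11 carries a hydrogen. As drawn, from left to right, this step is a retro-Diels-Alder loss of an alkene from a bicyclooctadiene to an arene. C2 and C11 are the two bridgeheads of the reactant, spanned by three bridges of two carbons each. C7-C4 and C5-C3 are drawn double in two of these bridges. The third bridge is saturated: two methylene carbons, C10 attached to C2 and C6 attached to C11, joined to each other by the single bond C6-C10. The product side holds two molecules. One is ethene, made up of C6 and C10. The other is a biphenyl whose unsubstituted ring is built from C2, C7, C4, C11, C5 and C3, with C11 para to C2. Two bonds are gone on the product side: C2-C10 breaks, and C11-C6 breaks. No atom pair is newly joined: every bond on the product side links two atoms already bonded in the reactant. C6-C10 rises to a double bond. C2-C7, C2-C3, C4-C11 and C11-C5, drawn single on the left, gain double-bond character as bonds of the new benzene ring. C7-C4 and C5-C3, the double bonds of the left side, become bonds of that ring on the right.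

Both reaction energies are taken between the separate, relaxed molecules of the two sides, the reactant side's energy being taken off the product side's; throughout this class one molecule becomes two; the geometries, the harmonic frequencies and the energies all come from one level, B3LYP-D3(BJ)/def2-SVP in the gas phase. This step's reaction energy is -6.8 kcal/mol in electronic energy and -10.9 kcal/mol with zero-point energy: a correction of -4.1 kcal/mol. Zero-point energy is what vibrations hold even at absolute zero; where one molecule splits, some of its vibrations turn into translation and rotation of the two parts, which takes from the product side's zero-point energy. Taking every class together, over 8,144 computed steps in which one molecule becomes two, none larger than 24 non-hydrogen atoms, the corrections have their median at -3.8 kcal/mol; -5.0 kcal/mol to -2.4 kcal/mol holds four in five; without a class to go by, the estimate is the electronic reaction energy less 3.8 kcal/mol, give or take 1.4 kcal/mol. In this one class 149 steps are counted: median correction -4.4 kcal/mol, four fifths of them between -4.9 kcal/mol and -3.6 kcal/mol; this step's own correction lies inside that range. The finer rule puts the reaction energy with zero-point energy of a further step of the class at its electronic reaction energy less 4.4 kcal/mol, margin 0.8 kcal/mol, as far as that range reaches from the median; the two margins come from how far the corrections scatter; the error of the level itself is in neither. On this step, by the count of molecules alone, -6.8 kcal/mol less 3.8 kcal/mol gives -10.6 kcal/mol, 0.3 kcal/mol from the computed -10.9 kcal/mol: inside the count's margin of 1.4 kcal/mol. The class's rule yields -6.8 kcal/mol less 4.4 kcal/mol, that is -11.2 kcal/mol, and leaves 0.3 kcal/mol to the computed -10.9 kcal/mol: inside the class's margin of 0.8 kcal/mol; on this step neither rule is the closer.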